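At the reactant end of the path, before any bond has started to change, the whole reaction can be read from its drawing: `C[C:7](=O)[O:9]/[C:6](C)=[CH:3]\[C:5](c1cccnc1)=[O:8]>>C[C:7](=O)[O:8]/[C:5](c1cccnc1)=[CH:3]\[C:6](C)=[O:9]`. The step drawn here, read from left to right, is a 1,5-shift of an acyl group between the two oxygens of an enol ester of a 1,3-dicarbonyl compound.

The molecule on the left carries an acetyl group on O9. The acetyl carbon, C7, bears a methyl group and a carbonyl oxygen, and these two substituents stay on C7 on both sides of the reaction. O9 stands on C6, which also bears a methyl group and is joined by a double bond to C3. C3 carries one hydrogen and links C6 to C5. C5 is a ketone carbon: it holds the carbonyl oxygen O8 and a pyridine ring, attached through a ring carbon with one ring carbon between it and the ring nitrogen. The five atoms O9, C6, C3, C5 and O8 thus make up a chain with an oxygen at each end, and in this molecule C7 is bonded to O9 alone.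

Comparing the two sides shows which bonds must change. A new bond forms between O8 and C7, and O9-C7 breaks. The acetyl group therefore passes from one end of the chain to the other. One bond forms and one breaks, both at C7; the other four bonds change only their order. C6-O9 rises to a double bond, which makes C6 a carbonyl carbon. O8-C5 drops to a single bond. C5-C3 rises to a double bond and C3-C6 drops to a single bond, so the carbon-carbon double bond passes from one side of C3 to the other.

The molecule on the right thus has the acetyl group on O8. C5 holds O8 and the pyridine ring and is doubly bonded to C3, and C6 holds O9 and its methyl group. The two ends of the chain are different as drawn: C5 bears the pyridine ring, C6 a methyl group. The two sides of the reaction are therefore two different molecules, isomers of each other.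

How far a bond has come means the share that it has made of its change in Wiberg bond order between the path's two ends; energies are electronic, at B3LYP-D3(BJ)/def2-SVP, in the gas phase, counted from the minimum at the reactant end of the path. The barrier comes to 12.1 kcal/mol, the reaction energy to +0.4 kcal/mol. At the saddle point O8-C7 measures 1.74 Å (bond order 0.47) and O9-C7 measures 1.75 Å (bond order 0.47). The 73 steps of its class, computed alike, have a median of 50% for how far the two forming and breaking bonds have come at the saddle point, and eight of ten lie between 49% and 51%; here it is 51% on the mean: this step lies at the upper edge of that span, within a point of its end. Up to a reaction energy of +0.3 kcal/mol, their median, these steps make up the half with the lower reaction energies, with saddle points at a median of 50%; the other half at 51%: within a point of each other: in this class the two halves do not part; this step is of the half with the higher reaction energies. Its class beside two others computed alike, in the order of their median reaction energies; each gives that median and the median of how far the bonds have come at the saddle points: a 1,3-dipolar cycloaddition of a nitrone to an alkyne, 223 steps: -43.3 kcal/mol, 31%; a cycloreversion of a primary ozonide to a carbonyl oxide and a carbonyl compound, 32 steps: -10.1 kcal/mol, 54%; this step's class, 73 steps: +0.3 kcal/mol, 50%. In this step's class the bonds have come within one point of the class's median in eight of ten or more of the steps: so much to allow for on a next step of the class.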